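Which bonds change in this step, and where does the step stand in its class? The answer starts from the drawing, `CC(C)(C)[C:4](=[O:1])[N-:7][N+:9]#[C:3]c1cccc(F)c1>>CC(C)(C)[c:4]1[o:1][c:3](-c2cccc(F)c2)[n:9][n:7]1`: a tert-butyl group sits on C4, and a phenyl ring that carries fluorine meta to its link sits on C3.

As drawn, from left to right, this step is a ring closure of an N-acyl nitrile imine to a 1,3,4-oxadiazole.

The reactant is `CC(C)(C)[C:4](=[O:1])[N-:7][N+:9]#[C:3]c1cccc(F)c1`, and its backbone is the open chain O1, C4, N7, N9, C3. O1 is a carbonyl oxygen, double-bonded to C4. N7 is a two-coordinate nitrogen between C4 and N9, and it bears the formal negative charge. N9 bears the formal positive charge and is joined to C3 by a triple bond. C3 has two neighbours in the reactant, N9 and the ipso carbon of the phenyl ring. The two formal charges make the reactant a neutral molecule overall.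

The product is `CC(C)(C)c1nnc(-c2cccc(F)c2)o1`, a neutral molecule with a five-membered ring of one oxygen, two adjacent nitrogens and two carbons. It carries no formal charge.

One new bond stands on the product side: C3-O1 forms and closes the chain at its two ends. No link between two atoms is gone. The remaining changes are changes of bond order, read from the ring written with localised bonds. C4-O1 drops to a single bond. N7-C4 rises to a double bond. C3-N9, a triple bond in the reactant, is a double bond in the ring. C3 now has three neighbours: O1, N9 and the ipso carbon.

A reaction energy is the difference between the reactant and the product, each at its lowest located minimum; one set of geometries, optimised at B3LYP-D3(BJ)/def2-SVP, serves both levels; electronic energies in the gas phase are used throughout. At M06-2X/def2-TZVP this step's reaction energy is -39.4 kcal/mol; at ωB97M-V/def2-TZVP it is -43.1 kcal/mol: the reaction energy shifts by -3.7 kcal/mol. Within the class, over 134 counted steps, the shift has a median of -3.3 kcal/mol, eight of ten from -3.6 kcal/mol to -3.1 kcal/mol; not among those counted, this step lies under that span. For a further step of this class, take 3.3 kcal/mol off its reaction energy at M06-2X/def2-TZVP to estimate the one at ωB97M-V/def2-TZVP, usually to within 0.3 kcal/mol, as far as that span reaches from the median; what the margin covers is the shift's spread among the counted steps, not the error of either level. This step by the rule: -39.4 kcal/mol less 3.3 kcal/mol comes to -42.7 kcal/mol; the value computed at ωB97M-V/def2-TZVP is -43.1 kcal/mol, 0.4 kcal/mol away, outside the margin; the rule aside, 3.7 kcal/mol separates the value at M06-2X/def2-TZVP from the value at ωB97M-V/def2-TZVP.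

How often such an estimate holds was counted on some computed cases of the class; for further cases it may hold less often.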